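What happens to the bonds in this step, and how high is its barrier?

Good question; let us take it patiently and begin with what the drawing puts around the reacting atoms: `C[C:8]1([CH2:9][NH2:7])CC1NN>>[NH2+:7]=[CH-:9].C[CH:8]1CC1NN`.

A carbon-hydrogen bond forms, a carbon-carbon bond breaks, a carbon-hydrogen bond breaks and a carbon-nitrogen single bond becomes a double bond: this pattern the step shares with the other members of its class, steps that start from one molecule, all from two public data sets, all recomputed at one level.

The sorting looks at the changing bonds and at which of them share an atom, at nothing beyond in the molecule; the members hold up to 10 non-hydrogen atoms.

The reactant `C[C:8]1([CH2:9][NH2:7])CC1NN` is a cyclopropane. Its ring carbon C8 carries a methyl group and an aminomethyl group, with four carbon neighbours and no hydrogen of its own. One of the two other ring carbons carries a hydrazinyl group, and the remaining one is a methylene carbon. C9 is the carbon of the aminomethyl group: it is bonded to C8, to N7 and to two hydrogens, and H9 is the one of these that moves. N7 is the nitrogen of an amino group.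

Now read the changes between these atoms. C8-H9 forms, C9-H9 breaks and C8-C9 breaks, so H9 ends up on the carbon that held C9. C9-N7 rises to a double bond. At the saddle point three of the four named atoms form a ring, and the fourth lies outside it.

One reactant gives two products. In `[CH-:9]=[NH2+:7]`, C9 bears one hydrogen and a formal negative charge, and N7 bears two hydrogens and a formal positive charge. In `C[CH:8]1CC1NN`, C8 bears the former H9 where C9 stood.

In this class one molecule passes through the saddle point; its barriers here are measured from the minimum at the reactant end of the path, at B3LYP-D3(BJ)/def2-SVP, on that level's own geometries and harmonic frequencies, the gas ideal at 1 atm, 298.15 K. From electronic to Gibbs free energy a barrier adds three changes: zero-point energy, thermal enthalpy, and entropy times minus the temperature. In free energy the barrier of this step reads 69.1 kcal/mol, in electronic energy 73.9 kcal/mol: they differ by the correction, -4.8 kcal/mol. One molecule keeps its translation and nearly all its rotation: the entropy term alone comes to -0.6 kcal/mol. -5.5 kcal/mol is the median correction over 89 of the class's steps, and -6.4 kcal/mol to -4.3 kcal/mol holds four in five of them; the step told here lies inside that range. On a further step of the class take 5.5 kcal/mol off the electronic barrier and keep a margin of 1.2 kcal/mol: that held in at least four of five counted steps. Here: 68.4 kcal/mol with the median correction, 69.1 kcal/mol by the calculation: 0.7 kcal/mol apart, inside the margin. With the geometries unchanged, a better level, ωB97M-V/def2-TZVP, gives this step an electronic barrier of 81.5 kcal/mol.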